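The bonds that have to be made and broken are read off the labelled reaction `C/[C:4]([O:8]N)=[C:5](\C)[CH:9]=O>>C[C:4]#[C:5]C.N[O:8][CH:9]=O`. What changes in this step is this: a carbon-oxygen bond forms, a carbon-carbon bond breaks, a carbon-oxygen bond breaks and a carbon-carbon double bond becomes a triple bond; the class of this step holds steps that start from one molecule, taken from a public data set and computed anew, that share one pattern of such changes with it. Of a structure only the changing bonds, and which of them have an atom in common, decide on membership; 10 non-hydrogen atoms is the largest member's size. The reactant is an alkene in which C4 and C5, joined by the double bond, each bear a methyl group. C4 also bears O8, and O8 in turn carries an amino group. C5 also bears C9, the carbon of a formyl group, with one hydrogen and a doubly bonded oxygen. As drawn, the two methyl groups stand cis across the C4-C5 double bond, and O8 and C9 stand cis likewise. In this step the C4-O8 bond breaks and the C5-C9 bond breaks. The new C9-O8 bond forms between the two atoms thus set free from the alkene carbons, and C4-C5 rises to a triple bond. At the saddle point the reacting atoms C4, C5, C9 and O8 form a ring of four atoms. The one reactant gives two molecules. The first is the alkyne `C[C:4]#[C:5]C`, in which C4 and C5 now bear only a methyl group and the triple bond. The second is `N[O:8][CH:9]=O`, in which O8 now links the amino group to the formyl carbon C9. Both barriers count from the minimum at the reactant end of the path, at B3LYP-D3(BJ)/def2-SVP in the gas phase, with geometries and harmonic frequencies of that level; in this class one molecule passes through the saddle point. Vibrations keep half a quantum each even at absolute zero: the zero-point energy; its change on the way to the saddle point goes into the barrier. For this step the calculation gives 72.8 kcal/mol in electronic energy and 70.0 kcal/mol with zero-point energy: its correction is -2.8 kcal/mol. Four in five of 78 counted steps of the class show a correction from -4.2 kcal/mol to -2.4 kcal/mol, median -3.4 kcal/mol; this step's correction lies inside that range. On a further step of the class take 3.4 kcal/mol off the electronic barrier and keep a margin of 1.0 kcal/mol: that held in at least four of five counted steps. Checked on this step itself: 69.4 kcal/mol from the rule, 70.0 kcal/mol from the calculation, a distance of 0.6 kcal/mol, inside the margin.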